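Notes to self: one saddle point, several honest numbers for it. Groups, read off the drawing: `[CH2:4]=[N+:5]=[N-:2].C[C:1]#[C:6]c1cccc(C(F)(F)F)c1>>C[C:1]1=[C:6](c2cccc(C(F)(F)F)c2)[CH2:4][N:5]=[N:2]1`. C1 carries a methyl group. C6 carries the aryl ring, and that ring has a trifluoromethyl group in the meta position. C4 is the methylene end of the diazo partner, bonded to N5, and N2 is its terminal nitrogen. Two bonds form: C4-C6 and N2-C1. The product is a ring of five atoms. As drawn, from left to right, this step is a 1,3-dipolar cycloaddition of a diazo compound to an alkyne.

Now the barrier, from the structures alone. The forecaster reasoned that conjugation with the aryl ring would narrow the orbital gap to the diazo partner. The trifluoromethyl group should widen that advantage by inductive withdrawal. The forecaster thought the methyl group would raise the occupied orbitals of the alkyne slightly. The forecaster expected a small cost from lost conjugation between the arene and the forming double bond.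

Then the overall energy. The forecaster argued that two pi bonds would be traded for two sigma bonds. The second pi bond of the alkyne was thought to be weak, and the product should keep a strong carbon-carbon double bond. The forecaster expected an exothermic step.

Now the calculation. Here the level is ωB97M-V/def2-TZVP//B3LYP-D3(BJ)/def2-SVP in the gas phase, energies are told in electronic energy and a barrier is measured from the complex of the two partners, save where something else is named. The climb comes out as a barrier of 22.0 kcal/mol at ωB97M-V/def2-TZVP//B3LYP-D3(BJ)/def2-SVP in the gas phase, in electronic energy, above the complex of the two partners. The blind forecast of 14.5 kcal/mol for the barrier in electronic energy above the complex of the two partners at ωB97M-V/def2-TZVP//B3LYP-D3(BJ)/def2-SVP in the gas phase turned out 7.5 kcal/mol too low.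

Kinds of energy next, one at a time. With zero-point energy the climb is a barrier of 22.6 kcal/mol at ωB97M-V/def2-TZVP//B3LYP-D3(BJ)/def2-SVP in the gas phase, in electronic energy with zero-point energy, above the complex of the two partners. Enthalpy gives a barrier of 21.4 kcal/mol at ωB97M-V/def2-TZVP//B3LYP-D3(BJ)/def2-SVP in the gas phase, in enthalpy, above the complex of the two partners. The harmonic free energy comes to a barrier of 25.0 kcal/mol at ωB97M-V/def2-TZVP//B3LYP-D3(BJ)/def2-SVP in the gas phase, in free energy (harmonic, 1 atm), above the complex of the two partners. The Grimme treatment of the low modes gives a barrier of 24.1 kcal/mol at ωB97M-V/def2-TZVP//B3LYP-D3(BJ)/def2-SVP in the gas phase, in free energy (low modes after Grimme, 1 atm), above the complex of the two partners. A standard state fixes the reference concentration or pressure at which the free energy of a dissolved species is counted. The molar pair is a barrier of 25.0 kcal/mol at ωB97M-V/def2-TZVP//B3LYP-D3(BJ)/def2-SVP in the gas phase, in free energy (harmonic, 1 M), above the complex of the two partners and a barrier of 24.1 kcal/mol at ωB97M-V/def2-TZVP//B3LYP-D3(BJ)/def2-SVP in the gas phase, in free energy (low modes after Grimme, 1 M), above the complex of the two partners.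

Now the same geometries under other levels. With the saddle point and the minima on both sides kept as optimised at B3LYP-D3(BJ)/def2-SVP, the barrier in electronic energy above the complex of the two partners in the gas phase comes to 20.9 kcal/mol at B3LYP-D3(BJ)/def2-SVP, 19.2 kcal/mol at B3LYP-D3(BJ)/6-31G(d), 21.2 kcal/mol at B3LYP-D3(BJ)/def2-TZVP, 22.2 kcal/mol at M06-2X/6-311+G(d,p) and 22.0 kcal/mol at ωB97M-V/def2-TZVP. Level by level, with B3LYP-D3(BJ)/def2-SVP as the reference, B3LYP-D3(BJ)/6-31G(d)//B3LYP-D3(BJ)/def2-SVP gives a barrier, counted from the complex of the two partners, that is 1.7 kcal/mol lower, in electronic energy in the gas phase. Next, with B3LYP-D3(BJ)/def2-SVP as the reference, B3LYP-D3(BJ)/def2-TZVP//B3LYP-D3(BJ)/def2-SVP moves the barrier, counted from the complex of the two partners, by no more than 0.3 kcal/mol, in electronic energy in the gas phase: the two values count as about the same. Then, with B3LYP-D3(BJ)/def2-SVP as the reference, M06-2X/6-311+G(d,p)//B3LYP-D3(BJ)/def2-SVP gives a barrier, counted from the complex of the two partners, that is 1.3 kcal/mol higher, in electronic energy in the gas phase.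

Solvent comes last. Going from the gas phase to a conductor-like polarizable continuum model of acetonitrile at B3LYP-D3(BJ)/def2-SVP, in electronic energy, moves the barrier, counted from the complex of the two partners, by 0.0 kcal/mol: the two values count as about the same. Then, going from the gas phase to the SMD (solvation model based on density) continuum model of acetonitrile at B3LYP-D3(BJ)/def2-SVP, in electronic energy, moves the barrier, counted from the complex of the two partners, by 0.3 kcal/mol: the two values count as about the same. Turning to the other solvent, going from the gas phase to a conductor-like polarizable continuum model of toluene at B3LYP-D3(BJ)/def2-SVP, in electronic energy, moves the barrier, counted from the complex of the two partners, by 0.0 kcal/mol: the two values count as about the same. Finally, going from the gas phase to the SMD (solvation model based on density) continuum model of toluene at B3LYP-D3(BJ)/def2-SVP, in electronic energy, moves the barrier, counted from the complex of the two partners, by 0.1 kcal/mol: the two values count as about the same.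

Now the end of the path. The step ends in a reaction energy of -51.9 kcal/mol at ωB97M-V/def2-TZVP//B3LYP-D3(BJ)/def2-SVP in the gas phase, in electronic energy, between the minima at the two ends of the path. Beside it stands a reaction energy of -47.6 kcal/mol at B3LYP-D3(BJ)/def2-SVP in the gas phase, in electronic energy, between the minima at the two ends of the path. The blind forecast of -46.0 kcal/mol for the reaction energy in electronic energy between the minima at the two ends of the path at ωB97M-V/def2-TZVP//B3LYP-D3(BJ)/def2-SVP in the gas phase turned out 5.9 kcal/mol too high.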